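`[Pd+:5]([c:4]1cccc(NC(=O)Nc2c(C)cccc2C)c1)(<-[P:2](C(C)C)(C(C)C)C(C)C)<-[OH:6][B-:3](O)(O)[c:1]1cccs1`

The aryl groups of this step sit on different atoms: a benzene ring is bound to Pd5 through C4, and a thienyl ring is bound to B3 through C1. Here is the step: `[Pd+:5]([c:4]1cccc(NC(=O)Nc2c(C)cccc2C)c1)(<-[P:2](C(C)C)(C(C)C)C(C)C)<-[OH:6][B-:3](O)(O)[c:1]1cccs1>>[Pd:5]([c:4]1cccc(NC(=O)Nc2c(C)cccc2C)c1)(<-[P:2](C(C)C)(C(C)C)C(C)C)([c:1]1cccs1)<-[OH:6][B:3](O)O`. The benzene ring on palladium carries, meta to C4, a urea chain that ends in another benzene ring with a methyl group on each side of the nitrogen. The phosphine is triisopropylphosphine, bound through P2. The remaining contact on Pd5 is O6, a hydroxyl oxygen that also sits on B3, and this oxygen ties the boron unit to the metal. In the starting drawing palladium carries a positive charge and boron a negative charge, and B3 holds C1 and its hydroxyl oxygens. In the final drawing neither charge remains, B3 holds only oxygens, and O6 still links it to Pd5. The group that moves is the thienyl ring. What happens here is a transmetalation from a bound boronate. One bond is made, Pd5-C1, and one is lost, C1-B3.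

The drawing leaves several questions open. Which groups face each other round the metal as the ring crosses? Around Pd5, C1 faces P2 and O6 faces C4 at the transition state. The other arrangement of the groups round palladium was not computed.

How far has C1 travelled towards the metal at each point? Pd5-C1 is 2.31 Å in the form it leaves, 2.11 Å at the transition state and 2.05 Å in the form it reaches. How far has it moved away from boron? In the form it leaves C1-B3 is 1.66 Å, at the transition state 2.03 Å. What angle does C1 hold between the metal and boron? The angle Pd5-C1-B3 is 86° in the form it leaves and 80° at the transition state. What becomes of the shape at boron as it loses the ring? The total of the angles between the oxygens at B3 goes from 329° in the form it leaves to 344° at the transition state and to 360° in the form it reaches. What happens to the link between boron and the oxygen on the metal? B3-O6 is 1.54 Å in the form it leaves, 1.48 Å at the transition state and 1.40 Å in the form it reaches. What does the aryl group left on the metal do meanwhile? At the transition state Pd5-C4 comes to 1.97 Å; it is 1.98 Å in the form it leaves and 1.97 Å in the form it reaches.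

Finally, what does the step cost in energy? Barriers are gas-phase electronic energies above the starting form. The neural network potential OrbMol v2 stands in for ωB97M-V/def2-TZVPD throughout; only one starting conformer was followed. The step has a barrier of 8.0 kcal/mol and a barrier of 14.7 kcal/mol for the way back. Counted from the start, the final form is 6.7 kcal/mol lower.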